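Read the drawing for what sits at the reacting atoms: `c1c(cccc1)C(c1ccccc1)(c1ccccc1)[CH:5]=[O:6].O=C([OH:8])[C@@H]1CCC[N:4]1/[CH:1]=[CH:10]/C>>c1cc(C(c2ccccc2)(c2ccccc2)[C@@H:5]([C@@H:10](/[CH:1]=[N+:4]2/[C@@H](CCC2)C([O-:8])=O)C)[OH:6])ccc1`. The aldehyde carbon C5 bears O6 and one hydrogen, and its neighbour is a carbon carrying three phenyl rings. In the enamine, C10 carries a methyl group and C1 stands between C10 and the ring nitrogen N4. The acid group, with H8 on O8, sits on the ring carbon next to N4. The step is an addition of a proline enamine to an aldehyde. Across the arrow, C5-C10 forms, O6-H8 forms and H8-O8 breaks. C1-C10 drops to a single bond, N4-C1 rises to a double bond and O6-C5 becomes single. The product as drawn has a positive charge on N4 and a negative charge on O8.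

From the structures one would expect a cyclic transition state in which the acid passes H8 to O6 as C10 attacks C5. The forecaster expected the three phenyl rings next to C5 to hinder that approach and the methyl group on C10 to add a further cost. It reasoned that contact between acid and carbonyl and between phenyl rings and the pyrrolidine ring should lower the energy of the assembled pair. The forecaster concluded that this gain should offset much of the climb above the separate molecules, and that a positive barrier should remain. The forecaster thought that a new carbon-carbon single bond in place of the carbonyl double bond should pay off. It argued that the ion pair on the right would cost energy against a neutral acid and a conjugated enamine, and that the pressure around C5 would cost more. It concluded that the step should release energy.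

Numbers mean gas-phase electronic energy, measured from the separated molecules, unless noted. Behind both geometries and energies stands OrbMol v2 (a neural network potential). The calculation finds a barrier of 6.5 kcal/mol, in electronic energy, above the separate molecules. The blind guess of 5.0 kcal/mol for the barrier in electronic energy above the separated molecules proved 1.5 kcal/mol too low. The path began from one initial conformer.

The kind of energy comes next. The treatment of low modes after Grimme gives each vibration an entropy between that of a harmonic oscillator and that of a free rotor, closer to the rotor the softer the vibration, while zero-point energy and enthalpy stay harmonic. On that footing the saddle point shows a barrier of 23.7 kcal/mol, in free energy (1 atm, 298 K, low modes after Grimme), above the separated molecules. The barrier from the isolated molecules rises by 17.2 kcal/mol once free energy replaces electronic energy.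

Where the count begins is a choice too. The two partners can sit together as a pair ahead of any bonding. For that pair the saddle point shows a barrier of 17.9 kcal/mol, in electronic energy, above the two partners' complex. From the complex of the two partners the electronic barrier is 11.4 kcal/mol higher than from the isolated molecules. With free energy the same pair shows a barrier of 20.3 kcal/mol, in free energy, above the complex of the two partners.

Last comes the product side. The step has a reaction energy of -9.5 kcal/mol, in electronic energy, between the isolated, relaxed molecules of both sides. The blind forecast of -8.0 kcal/mol for the reaction energy in electronic energy between the isolated, relaxed molecules of both sides came out 1.5 kcal/mol too high. The step also has a reaction energy of 1.9 kcal/mol, in electronic energy, between the minima at either end (a count that starts at the reactant complex). The potential was built to copy ωB97M-V/def2-TZVPD. To agree with DFT on steps of this kind, the energy of the saddle point was lowered by three tenths of a kcal/mol. Zero-point energy is left out of the electronic energies, and a hydrogen moves in this step.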